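What could be seen before any number existed? The forecaster had the drawn structures, the list of bonds that change, and the question; of energies, lengths and bond orders it had nothing. The reaction is `C[N:2]=[CH2:5].C/N=[CH:4]\[CH3:3]>>CN=[C:4]=[CH2:3].C[NH:2][CH3:5]`, and partner A is `[CH3:3]/[CH:4]=N\C`, which bears C3, C4, H4 and H3, and partner B is `[CH2:5]=[N:2]C`, which bears N2 and C5. Reading the drawings, two hydrogens cross between the molecules. H4-C4 breaks and H3-C3 breaks, while N2-H4 forms and C5-H3 forms. The reacting atoms N2, C5, H3, C3, C4 and H4 make up a ring of six atoms at the transition state. The products are `C=C=NC` and `CNC`.

From this the forecaster reasoned toward three things. It reasoned that no polar activating group stands at either end and that no strong thermodynamic pull helps, so the barrier should be that of a thermal pericyclic hydrogen transfer of this unassisted sort. The forecaster thought that H4 would be somewhat further along, since nitrogen should be the better taker of a hydrogen and the hydrogen on C4 should loosen as the cumulated system forms. It expected H3 to trail slightly on its way to carbon, and it guessed the H3-C3 distance to be the longer of the two breaking bonds. The forecaster judged that both breaking bonds would lie about midway between intact and broken, so the transition state should be central.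

What has to be known first? The geometry of the saddle point, taken one breaking bond at a time. The methyl hydrogen starts from H3-C3 measuring 1.10 Å at the reactant end of the path. The optimised saddle point has H3-C3 measuring 1.34 Å at the transition state. On this distance, the forecast of 1.40 Å for H3-C3 is 0.06 Å longer than the calculated value and counts as a hit.

And the hydrogen on the imine carbon? It begins with H4-C4 measuring 1.10 Å at the reactant end of the path, and the saddle point shows H4-C4 measuring 1.51 Å at the transition state. The forecast of 1.35 Å for H4-C4 is 0.16 Å shorter than the calculated value. Set side by side, H4-C4 at the transition state, 1.51 Å, is longer than H3-C3, 1.34 Å. The guess that H3-C3 would be the longer breaking bond does not hold. The two forming bonds complete the ring with C5-H3 measuring 1.44 Å at the transition state and N2-H4 measuring 1.16 Å.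

Lengths alone do not say how far a bond has changed, and a second measure is needed. For what comes next, by bond order is meant the Wiberg bond order in the IAO basis, by charge the IAO charge, at B3LYP-D3(BJ)/def2-SVP. For the breaking pair, the bond order of H3-C3 at the transition state, 0.53, is larger than that of H4-C4, 0.29. For the forming pair, the bond order of C5-H3 at the transition state, 0.42, is smaller than that of N2-H4, 0.62. Expressed as progress, H4-C4 stands at 69% of its change in bond order at the transition state, and H3-C3 stands at 45% of its change in bond order. Across the ring, N2-H4 is further along than C5-H3 at the transition state. Where does the whole set of bonds stand? In the calculation, on average the four forming and breaking bonds stand at 57% of their change in bond order at the transition state, and along the path the bonds change in one stage. As to the place of the saddle point on the path, the blind forecast that the transition state would be central holds: this is a central transition state.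

How much does it cost to get there? A convention must be fixed before any energy is named: unless something else is named, an energy here is an electronic energy at ωB97M-V/def2-TZVP on geometries from B3LYP-D3(BJ)/def2-SVP in the gas phase, and a barrier is counted from the separated molecules. The next thing to know is what each molecule pays to reach its shape in the ring. The split of the climb shows that the 62.2 kcal/mol of electronic energy to distort partner A, the 14.1 kcal/mol of electronic energy to distort partner B and the electronic interaction energy of -24.3 kcal/mol between them add up to the barrier of 52.0 kcal/mol in electronic energy above the separated molecules at B3LYP-D3(BJ)/def2-SVP in the gas phase. Between the two molecules, the electronic distortion energy of partner B at B3LYP-D3(BJ)/def2-SVP in the gas phase, 14.1 kcal/mol, is smaller than that of partner A, 62.2 kcal/mol. Charge moves as well: partner A has given up 0.16 e of charge at the transition state.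

What of the two ends of the path? The products lie at a reaction energy of 7.8 kcal/mol in electronic energy between the separate, relaxed molecules of the two sides at ωB97M-V/def2-TZVP//B3LYP-D3(BJ)/def2-SVP in the gas phase.

That leaves the height of the saddle point itself, the quantity the question asked for. The computed result is a barrier in electronic energy above the separated molecules at ωB97M-V/def2-TZVP//B3LYP-D3(BJ)/def2-SVP in the gas phase that comes to 62.8 kcal/mol. Regarding that height, the blind forecast of 45.0 kcal/mol for the barrier in electronic energy above the separated molecules at ωB97M-V/def2-TZVP//B3LYP-D3(BJ)/def2-SVP in the gas phase lies 17.8 kcal/mol under the calculated value.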